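Which bonds have to be made and broken in `CO[C:1](=[CH2:3])[N-:2][N+:6]#[C:4]c1cc(F)cc(F)c1>>CO[C:1]1=[N:2][N:6]=[C:4](c2cc(F)cc(F)c2)[CH2:3]1`? As drawn, C4-C3 forms, and it is the one new bond to look for. C1-C3 drops to a single bond, N2-C1 rises to a double bond, and C4-N6 drops to a double bond. The methoxy group stays on C1 and the difluorophenyl ring stays on C4, while C3 starts as a methylene end. The formal charges on N2 and N6 are gone on the right-hand side. The drawn product holds a five-membered ring.

As drawn, from left to right, this step is a 1,5-electrocyclisation of an N-vinyl nitrile imine.

What has to be known before anyone quotes a barrier for this? Which kind of energy is meant? How much does that choice move the number? What happens when the geometries stay and the level changes? Does a surrounding continuum matter?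

Any number needs its terms stated, and here they are these: energies are given in electronic energy at ωB97M-V/def2-TZVP//B3LYP-D3(BJ)/def2-SVP in the gas phase and a barrier is counted from the reactant at its lowest located minimum, unless something else is named. For this step the calculation finds a barrier of 12.8 kcal/mol at ωB97M-V/def2-TZVP//B3LYP-D3(BJ)/def2-SVP in the gas phase, in electronic energy, above the reactant at its lowest located minimum.

That is a bare electronic energy, and a sceptic asks what the vibrations do to it. Adding the zero-point term brings a barrier of 12.2 kcal/mol at ωB97M-V/def2-TZVP//B3LYP-D3(BJ)/def2-SVP in the gas phase, in electronic energy with zero-point energy, above the reactant at its lowest located minimum. Enthalpy is the next kind to check, and for it the step has a barrier of 11.6 kcal/mol at ωB97M-V/def2-TZVP//B3LYP-D3(BJ)/def2-SVP in the gas phase, in enthalpy, above the reactant at its lowest located minimum. The same question can be put at the level of the geometry: going from electronic energy to enthalpy at B3LYP-D3(BJ)/def2-SVP in the gas phase lowers the barrier, counted from the reactant at its lowest located minimum, by 1.2 kcal/mol.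

The free energy of activation is the Gibbs energy of the saddle point minus that of the reactant. Here the step shows a barrier of 13.5 kcal/mol at ωB97M-V/def2-TZVP//B3LYP-D3(BJ)/def2-SVP in the gas phase, in free energy (harmonic, 1 atm), above the reactant at its lowest located minimum. What does the treatment of the low modes do? The answer is a barrier of 13.0 kcal/mol at ωB97M-V/def2-TZVP//B3LYP-D3(BJ)/def2-SVP in the gas phase, in free energy (low modes after Grimme, 1 atm), above the reactant at its lowest located minimum. And what does a change of standard state do? For the harmonic treatment the calculation has a barrier of 13.5 kcal/mol at ωB97M-V/def2-TZVP//B3LYP-D3(BJ)/def2-SVP in the gas phase, in free energy (harmonic, 1 M), above the reactant at its lowest located minimum. For the low-mode treatment it has a barrier of 13.0 kcal/mol at ωB97M-V/def2-TZVP//B3LYP-D3(BJ)/def2-SVP in the gas phase, in free energy (low modes after Grimme, 1 M), above the reactant at its lowest located minimum.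

Now hold the structures still and ask what the level alone does. On the geometries optimised at B3LYP-D3(BJ)/def2-SVP, the saddle point's and those of the minima on both sides, the barrier in electronic energy above the reactant at its lowest located minimum in the gas phase comes to 15.8 kcal/mol at B3LYP-D3(BJ)/def2-SVP, 16.1 kcal/mol at M06-2X/6-311+G(d,p), 13.9 kcal/mol at ωB97X-D/6-311+G(d,p) and 12.8 kcal/mol at ωB97M-V/def2-TZVP. Each shift deserves its own look. Taking one comparison, in electronic energy in the gas phase, the change from B3LYP-D3(BJ)/def2-SVP to M06-2X/6-311+G(d,p)//B3LYP-D3(BJ)/def2-SVP moves the barrier, counted from the reactant at its lowest located minimum, by 0.3 kcal/mol: the two values count as about the same. Taking the other, in electronic energy in the gas phase, the change from B3LYP-D3(BJ)/def2-SVP to ωB97X-D/6-311+G(d,p)//B3LYP-D3(BJ)/def2-SVP lowers the barrier, counted from the reactant at its lowest located minimum, by 1.9 kcal/mol.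

Does a continuum around the molecule move the barrier? Four settings answer that. For the opening one, the barrier, counted from the reactant at its lowest located minimum, moves by 0.6 kcal/mol on the way from the gas phase into a conductor-like polarizable continuum model of acetonitrile, at B3LYP-D3(BJ)/def2-SVP, in electronic energy: the two values count as about the same. Beside it, the barrier, counted from the reactant at its lowest located minimum, moves by 0.7 kcal/mol on the way from the gas phase into the SMD (solvation model based on density) continuum model of acetonitrile, at B3LYP-D3(BJ)/def2-SVP, in electronic energy: the two values count as about the same. Turning to the other medium, the barrier, counted from the reactant at its lowest located minimum, moves by 0.3 kcal/mol on the way from the gas phase into a conductor-like polarizable continuum model of toluene, at B3LYP-D3(BJ)/def2-SVP, in electronic energy: the two values count as about the same. Finally, the barrier, counted from the reactant at its lowest located minimum, moves by 0.5 kcal/mol on the way from the gas phase into the SMD (solvation model based on density) continuum model of toluene, at B3LYP-D3(BJ)/def2-SVP, in electronic energy: the two values count as about the same.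

Where does the step lead? The step shows a reaction energy of -46.9 kcal/mol at B3LYP-D3(BJ)/def2-SVP in the gas phase, in electronic energy, between the minima at the two ends of the path. It also shows a reaction energy of -58.4 kcal/mol at ωB97M-V/def2-TZVP//B3LYP-D3(BJ)/def2-SVP in the gas phase, in electronic energy, between the minima at the two ends of the path.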